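`C[C@@:9](C(=O)C(F)(F)F)([CH2:6][CH:3]=[CH2:2])[CH:7]=[CH2:4]`

A methyl group and a trifluoroacetyl group sit on C9, beside the two unsaturated arms of the reaction `C[C@@:9](C(=O)C(F)(F)F)([CH2:6][CH:3]=[CH2:2])[CH:7]=[CH2:4]>>C/[C:9](C(=O)C(F)(F)F)=[CH:7]\[CH2:4][CH2:2][CH:3]=[CH2:6]`. The step drawn here, read from left to right, is a Cope rearrangement.

What is the reactant? It is an open-chain ketone. C9, the carbon next to the carbonyl group, is a stereocentre with four carbon substituents: the methyl group, the trifluoroacetyl group, a vinyl group and an allyl group. The vinyl group consists of C7 and its methylene end C4. The allyl group runs from C6, the methylene carbon on C9, through C3 to the methylene end C2.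

Which atoms react? Six carbons in a row take part: C2, C3, C6, C9, C7 and C4. C2-C3 and C7-C4 are the two carbon-carbon double bonds at the ends of this row. The methyl group, the carbonyl carbon and the trifluoromethyl group stand outside it.

Which bonds change? C2-C4 forms between the two methylene ends, and C6-C9 breaks. C3-C6 rises to a double bond, and C9-C7 rises to a double bond. C2-C3 drops to a single bond, and C7-C4 drops to a single bond. At the saddle point the reacting atoms form a ring of six atoms, a boat, with the carbonyl group s-cis to the forming C9-C7 double bond.

What does the product bear? It is again an open chain. C9 is no longer a stereocentre: it bears the methyl and trifluoroacetyl groups, and the carbonyl group now stands next to a carbon-carbon double bond. C7 bears one hydrogen and the new chain through C4 and C2, with C6 as its methylene end.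

Counted from the reactant at its lowest located minimum: electronic energies, gas phase, geometries from B3LYP-D3(BJ)/def2-SVP throughout.

+2.5 kcal/mol: by so much this step's barrier moves from M06-2X/def2-TZVP, 39.0 kcal/mol, to ωB97M-V/def2-TZVP, 41.5 kcal/mol.

In its class, 506 steps computed alike, the same change comes to +2.2 kcal/mol in the median and to between +1.8 kcal/mol and +2.8 kcal/mol in eight of ten: this step lies inside that span.

The barrier at M06-2X/def2-TZVP with the class's median added came within 0.6 kcal/mol of the barrier at ωB97M-V/def2-TZVP in eight of ten or more of these steps: allow for as much on a next step of the class.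

This step's own sum, 41.2 kcal/mol, misses its barrier at ωB97M-V/def2-TZVP by 0.3 kcal/mol: within the allowance.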